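I look at `Cc1cccc(=[S:2])[nH:5]1.[OH2:9]>>Cc1cccc([SH:2])[n:5]1.[OH2:9]` and list the bonds. H5-O9 forms. S2-H9 forms. H5-N5 breaks. O9-H9 breaks. That makes two bonds made and two broken, and I hold on to all four.

Now the structures. The left molecule has a six-membered ring with N5 in it. N5 carries H5. One ring carbon beside N5 has a double bond to S2. The other ring carbon beside N5 bears a methyl group. On the right, S2 carries the former H9 and N5 has lost its hydrogen. The water molecule comes in holding H9 and goes out holding H5. Its other hydrogen stays on O9 throughout.

As drawn, from left to right, this step is a tautomerisation by a 1,3-proton shift over one relay molecule.

So I have one saddle point to think about. Several barrier numbers can be quoted for it, all correct. I write down my questions. How high is the saddle point? What happens to that number when I swap the level of theory? What happens when I swap the continuum around the molecules? Where does the path end?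

I need a fixed setting before any number means anything. The setting, unless another is named: electronic energy, ωB97M-V/def2-TZVP//B3LYP-D3(BJ)/ma-def2-SVP (with p functions on hydrogen), a conductor-like polarizable continuum model of water; a barrier is measured from the separated molecules; the geometries were optimised in that medium too.

I start with the height. The calculation finds a barrier of 13.9 kcal/mol in electronic energy above the separated molecules at ωB97M-V/def2-TZVP//B3LYP-D3(BJ)/ma-def2-SVP (with p functions on hydrogen) in a conductor-like polarizable continuum model of water.

That is my reference number. Next I keep the atoms where they are and change only the method. One set of structures, the saddle point and the minima on both sides as optimised at B3LYP-D3(BJ)/ma-def2-SVP (with p functions on hydrogen), gives a barrier in electronic energy above the separated molecules in a conductor-like polarizable continuum model of water of 12.9 kcal/mol at B3LYP-D3(BJ)/ma-def2-SVP (with p functions on hydrogen), 12.8 kcal/mol at B3LYP-D3(BJ)/def2-TZVP, 10.8 kcal/mol at PBE0-D3(BJ)/def2-TZVP, 15.4 kcal/mol at ωB97X-D/def2-TZVP and 13.9 kcal/mol at ωB97M-V/def2-TZVP. I leave those five entries side by side and pass no judgement on any of them.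

Now the continuum. I take three of them, one at a time.

Going from the gas phase to a conductor-like polarizable continuum model of dichloromethane at B3LYP-D3(BJ)/ma-def2-SVP (with p functions on hydrogen), both on the geometries optimised in a conductor-like polarizable continuum model of water, in electronic energy, raises the barrier, counted from the separated molecules, by 9.2 kcal/mol.

On to the second one. Going from the gas phase to a conductor-like polarizable continuum model of acetonitrile at B3LYP-D3(BJ)/ma-def2-SVP (with p functions on hydrogen), both on the geometries optimised in a conductor-like polarizable continuum model of water, in electronic energy, raises the barrier, counted from the separated molecules, by 10.4 kcal/mol.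

And the third one. Going from the gas phase to a conductor-like polarizable continuum model of water at B3LYP-D3(BJ)/ma-def2-SVP (with p functions on hydrogen), both on the geometries optimised in a conductor-like polarizable continuum model of water, in electronic energy, raises the barrier, counted from the separated molecules, by 10.6 kcal/mol.

One question remains open. I follow the path to its end, where S2 holds the former H9, O9 holds the former H5 and N5 carries no hydrogen.

The step has a 10.5 kcal/mol reaction energy in electronic energy between the minima at the two ends of the path at B3LYP-D3(BJ)/ma-def2-SVP (with p functions on hydrogen) in a conductor-like polarizable continuum model of water.

The same step has an 8.4 kcal/mol reaction energy in electronic energy between the minima at the two ends of the path at ωB97M-V/def2-TZVP//B3LYP-D3(BJ)/ma-def2-SVP (with p functions on hydrogen) in a conductor-like polarizable continuum model of water.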